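`[CH3:6][OH:3].FC(F)[C:4](c1cccc(C(F)(F)F)c1)=[O:8]>>[CH2:6]=[O:3].FC(F)[C@H:4](c1cccc(C(F)(F)F)c1)[OH:8]`

`[CH3:6][OH:3].FC(F)[C:4](c1ccccn1)=[O:8]>>[CH2:6]=[O:3].FC(F)[C@@H:4](c1ccccn1)[OH:8]`

The pair shown is made of two reactions of a single class: from left to right as drawn, an uncatalysed transfer of two hydrogens from an alcohol to a carbonyl group each time.

Both reactions use the same alcohol, methanol, and both give the same aldehyde, formaldehyde. Both also use a difluoromethyl ketone, with C4 as its carbonyl carbon and O8 as its carbonyl oxygen.

In the 3-(trifluoromethyl)phenyl member, the left-hand side holds methanol and the ketone with a 3-(trifluoromethyl)phenyl group on C4. The right-hand side holds formaldehyde and the secondary alcohol made from that ketone. The 2-pyridyl member is drawn the same way, with a 2-pyridyl group on C4 in the ketone and in the secondary alcohol.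

The bond changes are the same in both drawings. H6-C4 and H3-O8 form. H6-C6 and O3-H3 break. C6-O3 rises to a double bond, and C4-O8 drops to a single bond. On the left, H6 sits on the methanol carbon C6 and H3 on the methanol oxygen O3. On the right, the former H6 sits on C4 and the former H3 on O8.

The one group that changes between the members is the ring on C4. It is bonded directly to C4, an atom whose bonds change, on both sides of each reaction. In the 2-pyridyl member, the ring nitrogen stands next to the ring carbon bonded to C4. In the 3-(trifluoromethyl)phenyl member, the trifluoromethyl group stands further off, at the ring's meta position relative to C4.

Which member has the lower, that is the more negative, reaction energy is said only for differences above 1.0 kcal/mol; at neither level is a structure relaxed again: reactants and products stand as optimised at B3LYP-D3(BJ)/def2-SVP; what is compared throughout is the electronic reaction energy in the gas phase; for both members the reaction energy is taken between the separate, relaxed molecules of the two sides, right-hand side less left-hand side.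

At B3LYP/def2-SVP the 3-(trifluoromethyl)phenyl member shows a reaction energy of 3.8 kcal/mol, the 2-pyridyl member one of -0.4 kcal/mol: the 2-pyridyl member is lower in reaction energy by 4.2 kcal/mol.

The 3-(trifluoromethyl)phenyl member has a reaction energy of 3.1 kcal/mol at B3LYP-D3(BJ)/def2-SVP, the 2-pyridyl member one of -1.5 kcal/mol; the difference comes to 4.6 kcal/mol, and the lower value belongs to the 2-pyridyl member.

The difference, the 2-pyridyl member's reaction energy less the 3-(trifluoromethyl)phenyl member's, is what a formal exchange would cost or give: the 2-pyridyl member's reaction forwards together with the 3-(trifluoromethyl)phenyl member's backwards.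

The 3-(trifluoromethyl)phenyl member's reaction energy shifts by -0.7 kcal/mol between B3LYP/def2-SVP and B3LYP-D3(BJ)/def2-SVP; the 2-pyridyl member's shifts by -1.1 kcal/mol; with its sign, the difference is -4.2 kcal/mol before and -4.6 kcal/mol after the change, 0.4 kcal/mol apart.

From 225 reactions of this class 249 pairs were formed and counted: signs aside, the median is 0.6 kcal/mol for a reaction energy's shift and 0.2 kcal/mol for a difference's change, and 0.4 kcal/mol bounds the change in eight pairs out of ten; ranking is possible at B3LYP/def2-SVP for 162 pairs: at B3LYP-D3(BJ)/def2-SVP the ranking comes out the same in 152, opposite in none, too close to call in 10; this pair is part of that count.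

If the pair is a new one of this class, take the difference as it stands at B3LYP/def2-SVP and use that value at B3LYP-D3(BJ)/def2-SVP: eight pairs out of ten stay within 0.4 kcal/mol; the lower member stays the lower in 152 of 162 pairs that can be ranked; single reaction energies are shifted at least twice as much, 0.6 kcal/mol against 0.2 kcal/mol in the median; the counts compare one setting with the other and give no verdict on either level.

Held against that rule, this pair's difference changes by 0.4 kcal/mol, within the rule's 0.4 kcal/mol; the ranking is the same both times: the 2-pyridyl member lies lower at B3LYP/def2-SVP and at B3LYP-D3(BJ)/def2-SVP.

How often such an estimate holds was counted on some computed cases of the class; for further cases it may hold less often.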